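`n1c(NCc2ccc(cc2)Cl)[c:4](C(=[O:9])OC)[c:2]([o:7]1)-[c:1]1[cH:5]cc(c[c:3]1[Cl:8])Cl`

This molecule has an isoxazole ring and a dichlorophenyl ring, joined by a single bond, C2-C1. A methyl ester sits on C4 of the isoxazole, and the neighbouring ring carbon carries a nitrogen-linked chlorobenzyl group.

`n1c(NCc2ccc(cc2)Cl)[c:4](C(=[O:9])OC)[c:2]([o:7]1)-[c:1]1[cH:5]cc(c[c:3]1[Cl:8])Cl`

The neural network potential OrbMol v2 provided the energies and coordinates. The moving part is the bond between the rings, C2-C1, and the motion is a turn about it. No bond forms or breaks: this is the passage of two joined aromatic rings through one plane. Of the four atoms beside the axis, C4 bears an acyl carbon, O7 is bare, C3 bears a chlorine and C5 bears a hydrogen. Going through the plane brings C4 past C5 and O7 past C3.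

The forecaster took this route as the kinder of the two planar passages, with the chlorine going by the bare ring oxygen and the small H5 going by the ester, while the five-membered ring splayed its neighbours outward and eased both contacts. The ester was judged to stay roughly in the isoxazole plane, its carbonyl O9 accepting a hydrogen bond from the neighbouring amino hydrogen, which left the methoxy oxygen pointing toward the aryl ring. That oxygen was thought to meet H5 in a tight but mildly attractive contact, which the ester could relieve by twisting a little. The main cost was put on the lone pairs of Cl8 and O7 pushing against each other, plus some crowding of H5 against the ester, with regained conjugation between the rings paying part of it back. At the start the forecaster pictured the rings clearly twisted, as the chlorine and the ester together outweighed conjugation. The barrier was judged moderate, as no heavy group had to collide with another heavy substituent.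

Here is what came back, starting with the geometry. The twist about C2-C1 reads 2° at the top, against about 60° at the outset and about 65° at the finish. The guess of 52° for the twist at the start was about 8° too narrow. The potential stands in for ωB97M-V/def2-TZVPD. Where C4 passes C5, the nearest approach is O9···H5 at 1.96 Å. The guess that O9 would face the amino hydrogen and leave the methoxy oxygen to meet H5 did not hold for this conformer. At the top, where O7 meets C3, O7···Cl8 is down to 2.76 Å. C2-C1 goes from 1.47 Å at the outset to 1.48 Å at the top and to 1.47 Å at the finish. The angle C4-C2-C1 runs from 133° at the outset to 136° at the top and to 132° at the finish.

On to the energies. Energies are gas-phase electronic energy, counted from the starting form, unless noted. The passage costs a 6.1 kcal/mol barrier in electronic energy. A single initial conformer stands behind the barrier. The guess for the barrier in electronic energy, 4.0 kcal/mol, turned out 2.1 kcal/mol too low. The calculation also gives 7.7 kcal/mol as the free energy of activation at 298 K (Grimme's treatment of low modes). The end minus the start is 0.1 kcal/mol in electronic energy, too little to call one the lower. The free energy of the step at 298 K comes to 0.5 kcal/mol. A second flat form, C4 beside C3, was left out.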